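`CC(=O)c1cc[n:4]cc1.CC[C@H:3](C)[Cl:2]`

How does N4 come to take the place of Cl2 on C3 in this pair of molecules? That is a good thing to ask, so let us take it slowly and start from the drawing. C3 carries a methyl group, an ethyl group, a hydrogen and Cl2, which makes it a secondary carbon. N4 is the ring nitrogen of the first partner, and an acetyl group sits on the ring carbon opposite N4. The step as drawn is `CC(=O)c1cc[n:4]cc1.CC[C@H:3](C)[Cl:2]>>CC[C@@H:3](C)[n+:4]1ccc(C(C)=O)cc1.[Cl-:2]`. The step drawn here, read from left to right, is a Menshutkin-type alkylation of an azine at nitrogen by an alkyl halide. Read the two sides of the arrow and you see that N4-C3 forms and C3-Cl2 breaks. On the right, N4 bears a positive formal charge, and Cl2 stands alone as a chloride anion.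

Now think as someone would who has only these structures. From them one would expect N4 to be a weak nucleophile, since the acetyl group should leave its lone pair less available. The forecaster judged C3 a poor electrophile too, because its ethyl and methyl groups should hinder the approach of N4. Both features should push the barrier up. The forecaster reasoned that such partners would pass through a fairly synchronous transition state. Chloride should need help to leave a secondary carbon, and the weak nitrogen should need the chloride loosened before it can bond. The forecaster concluded that the two bonds would change together, that the transition state would be central, and that the path would run in a single stage.

Now let us walk along the computed path. What follows is electronic energy at B3LYP-D3(BJ)/ma-def2-SVP (with p functions on hydrogen) in a conductor-like polarizable continuum model of acetonitrile wherever nothing else is named, with each barrier counted from the complex of the two partners; the geometries were optimised in that medium too. The charges are IAO charges and the bond orders are of Wiberg's kind, in the IAO basis.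

Where does the transition state lie? The transition state lies at 42% of the stretch of the path in which the bonds change. Look at the two bonds at C3: at 42% of the stretch of the path in which the bonds change the electronic energy at B3LYP-D3(BJ)/ma-def2-SVP (with p functions on hydrogen) in a conductor-like polarizable continuum model of acetonitrile is 18.1 kcal/mol above the complex of the two partners, with N4-C3 at 2.36 Å (bond order 0.21), C3-Cl2 at 2.50 Å (0.36).

How high is the climb? The climb comes out as a 25.3 kcal/mol barrier in electronic energy above the complex of the two partners at ωB97M-V/def2-TZVP//B3LYP-D3(BJ)/ma-def2-SVP (with p functions on hydrogen) in a conductor-like polarizable continuum model of acetonitrile. Beside it stands an 18.1 kcal/mol barrier in electronic energy above the complex of the two partners at B3LYP-D3(BJ)/ma-def2-SVP (with p functions on hydrogen) in a conductor-like polarizable continuum model of acetonitrile. The blind forecast of 28.0 kcal/mol for the barrier in electronic energy above the complex of the two partners at B3LYP-D3(BJ)/ma-def2-SVP (with p functions on hydrogen) in a conductor-like polarizable continuum model of acetonitrile came out 9.9 kcal/mol too high.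

Concerning where that saddle point stands, the blind forecast that the transition state would be central holds: the two forming and breaking bonds have made 42% of their change in bond order at the transition state, on average: by that measure (under 40% early, over 60% late) it is central; where it lies on the way, in per cent of the stretch, is another measure. The blind forecast that the path would run in one stage holds: the path runs in one stage.

Do N4-C3 and C3-Cl2 change together, or one after the other? C3-Cl2 is half changed at 35% of the stretch of the path in which the bonds change, and N4-C3 is half changed at 63% of that stretch. C3-Cl2 is further along than N4-C3 at the transition state. As for the sequence, the blind forecast that the two bonds would change together along the path does not hold: along the path C3-Cl2 changes before N4-C3.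

Then take N4-C3 and C3-Cl2 once more: at 96% of the stretch of the path in which the bonds change the electronic energy at B3LYP-D3(BJ)/ma-def2-SVP (with p functions on hydrogen) in a conductor-like polarizable continuum model of acetonitrile is 2.9 kcal/mol below the complex of the two partners, with N4-C3 at 1.70 Å (bond order 0.79), C3-Cl2 at 3.11 Å (0.02). At 96% of that stretch the path is not yet at its end: the energy there lies 16.2 kcal/mol above the minimum at the product end of the path. The calculation gives a reaction energy of -19.1 kcal/mol in electronic energy between the minima at the two ends of the path at B3LYP-D3(BJ)/ma-def2-SVP (with p functions on hydrogen) in a conductor-like polarizable continuum model of acetonitrile. B3LYP-D3(BJ)/ma-def2-SVP puts this step's reaction energy too low: on the same geometries ωB97M-V/def2-TZVP gives -11.7 kcal/mol.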